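Which bonds have to be made and which broken to get from the left side to the right side of `CC(C)[C:3]#[N+:1][O-:2].C/[CH:7]=[CH:8]/CO>>CC(C)[C:3]1=[N:1][O:2][C@H:7](C)[C@H:8]1CO`?

The step drawn here, read from left to right, is a 1,3-dipolar cycloaddition of a nitrile oxide to an alkene.

C3-C8 and O2-C7 are the two new bonds. C3-C8 joins the nitrile carbon of the left-hand dipole to one alkene carbon, and O2-C7 joins the dipole's oxygen to the other alkene carbon. As drawn, no bond breaks outright: no pair of atoms bonded on the left stands apart on the right. What goes is multiple-bond character. C8-C7, a double bond in the alkene, drops to a single bond, and C3-N1, a triple bond in the nitrile oxide, is a double bond in the product.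

The left side holds two molecules. One is the nitrile oxide, with an isopropyl group on C3, a positive formal charge on N1 and a negative one on O2. The other is an alkene, drawn trans, with a methyl group on C7 and a hydroxymethyl group on C8; each of these two carbons also bears a hydrogen. The right side holds one neutral molecule, an isoxazoline, whose five-membered ring runs C3, N1, O2, C7, C8. C7 and C8 are stereocentres there, each drawn with a set configuration.

The two levels differ in how the energy is computed, not in the structures: the geometries are those of B3LYP-D3(BJ)/def2-SVP; each reaction energy is taken between the separate, relaxed molecules of the two sides; all energies are electronic energies in the gas phase. The reaction energy of this step is -45.0 kcal/mol at B3LYP-D3(BJ)/def2-SVP, -50.9 kcal/mol at ωB97M-V/def2-TZVP, a shift of -5.9 kcal/mol. In this class, with 1,539 steps counted, the median shift is -7.2 kcal/mol and eight of ten fall between -9.6 kcal/mol and -5.8 kcal/mol; this step, one of those counted, lies inside that span. For a further step in this class, the class's rule gives that step's reaction energy at ωB97M-V/def2-TZVP as the one at B3LYP-D3(BJ)/def2-SVP less 7.2 kcal/mol, usually to within 2.4 kcal/mol (how far that span reaches from its median); the margin tells how well the one level can stand in for the other in this class, not how accurate either is. Applied to this step, the rule turns -45.0 kcal/mol into -52.2 kcal/mol (less 7.2 kcal/mol); the calculation at ωB97M-V/def2-TZVP has -50.9 kcal/mol; the two values lie 1.3 kcal/mol apart, inside the margin.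

How often such an estimate holds was counted on some computed cases of the class; for further cases it may hold less often.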